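`O=[N+]([O-])c1ccc([C:9]2=[C:1](F)[C:7](=[O:6])[C:4](=[O:2])[O:8]2)cc1`

Start with the drawing, and start with the ring, because everything today happens there. What can you read off it with no calculation at all? You have a five-membered ring with one oxygen in it. Two carbonyl groups stand next to each other in that ring, and the ring also holds one carbon-carbon double bond. Now put the labels on. C9 carries the nitrophenyl group and is bonded to the ring oxygen O8. C1, its partner in the double bond, carries the fluorine. C7 is the ketone carbon, with O6 on it, and it is bonded to C1. C4 carries O2 and links C7 to O8.

Here is the reaction as drawn: `O=[N+]([O-])c1ccc([C:9]2=[C:1](F)[C:7](=[O:6])[C:4](=[O:2])[O:8]2)cc1>>[O+:2]#[C-:4].O=[N+]([O-])c1ccc([C:9](=[O:8])[C:1](F)=[C:7]=[O:6])cc1`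

As drawn, from left to right, this step is a loss of carbon monoxide from a furan-2,3-dione to an alpha-oxoketene.

Now read the two sides against each other, atom by atom. C4 and O2 leave as carbon monoxide, and that takes two broken bonds: O8-C4 breaks and C4-C7 breaks. The ring is gone on the right-hand side. O8 stays on C9, and O8-C9 rises to a double bond. C1-C9 drops to a single bond. C7-C1 rises to a double bond, and C7 keeps O6. C4-O2 rises to a triple bond. The drawing tells you which bonds change, and you have to ask the calculation about the rest.

For the walk along the path, unless the sentence names something else, read every energy as electronic energy at B3LYP-D3(BJ)/def2-SVP in the gas phase and every barrier as measured from the minimum at the reactant end of the path. Also, bond orders are Wiberg bond orders in the IAO basis.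

Watch C4, the atom that holds both breaking bonds: once 50% of the stretch of the path in which the bonds change lies behind, the electronic energy at B3LYP-D3(BJ)/def2-SVP in the gas phase has come to 34.5 kcal/mol above the minimum at the reactant end of the path; O8-C4 measures 2.15 Å (bond order 0.21), C4-C7 measures 2.07 Å (0.37).

Do O8-C4 and C4-C7 change together, or one after the other? Along the path O8-C4 changes before C4-C7. O8-C4 is half changed at 23% of the stretch of the path in which the bonds change, and C4-C7 is half changed at 45% of that stretch. The path has a single stage.

Where does the transition state lie? The transition state lies at 61% of the stretch of the path in which the bonds change.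

Is that early or late? Early or late is judged here by the bond orders: on average the two breaking bonds have come 78% of their way at the transition state (early under 40%, late over 60%), which makes it late; the place on the way, in per cent of the stretch, is a second measure.

How high is the saddle point? The calculation gives a barrier that comes to 34.9 kcal/mol above the minimum at the reactant end of the path, in electronic energy at B3LYP-D3(BJ)/def2-SVP in the gas phase. Next to it stands a barrier that comes to 32.3 kcal/mol above the minimum at the reactant end of the path, in electronic energy at ωB97M-V/def2-TZVP//B3LYP-D3(BJ)/def2-SVP in the gas phase.

Go back to C4 and its two bonds, O8-C4 and C4-C7: once 97% of the stretch of the path in which the bonds change lies behind, the electronic energy at B3LYP-D3(BJ)/def2-SVP in the gas phase has come to 32.8 kcal/mol above the minimum at the reactant end of the path; O8-C4 measures 2.52 Å (bond order 0.06), C4-C7 measures 2.70 Å (0.06).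

The path goes on beyond the point at 97% of that stretch: the energy there is still 5.4 kcal/mol above the minimum at the product end of the path. The step has a reaction energy of 27.4 kcal/mol between the minima at the two ends of the path, in electronic energy at B3LYP-D3(BJ)/def2-SVP in the gas phase.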